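How high is the barrier for `C[N-:4][N+:1]#[C:7]C(F)(F)F.CC(=O)OC[C:6]#[C:9]C>>CC(=O)OC[c:6]1[n:4](C)[n:1][c:7](C(F)(F)F)[c:9]1C`, and what does its transition state look like?

The forecaster reasoned that the trifluoromethyl group on C7 would pull electron density out of that carbon and make it the electrophilic end of its molecule. Before following that thought further, let us read the drawing atom by atom. N4 carries a methyl group and is bonded to N1, and N1 is joined to C7 by a triple bond as drawn. In the other molecule, C6 and C9 are joined by a triple bond; C6 carries the acetoxymethyl group and C9 carries a methyl group.

As drawn, from left to right, this step is a 1,3-dipolar cycloaddition of a nitrile imine to an alkyne.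

Partner A is `C[N-:4][N+:1]#[C:7]C(F)(F)F`, which bears N1, N4 and C7, and partner B is `C[C:9]#[C:6]COC(C)=O`, which bears C6 and C9. In the product, C7-C9 and N4-C6 are new bonds, and they close a five-membered ring of N4, N1, C7, C9 and C6.

Now back to the forecast. The forecaster expected N4, with its methyl group, to be the nucleophilic end of partner A. It reasoned that the methyl group on C9 would make that alkyne carbon slightly richer than C6, which is probably mistaken, since a methyl group tends to enrich the far carbon of a triple bond, here C6. The forecaster concluded that the new C7-C9 bond should be the shorter of the two new bonds at the transition state. It also reasoned that a step building this ring should release a great deal of energy. The forecaster inferred that such a step should pass through a transition state resembling the reactants, with long forming bonds. The forecaster expected the trifluoromethyl group to lower the empty orbital of partner A, and it thought the substituents on both alkyne carbons should cost some energy in return. The forecaster concluded with a figure for the barrier, a length for each forming bond and an early transition state.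

Now we can turn to the calculation, and the natural place to begin is the shape of the path. The path has a single stage, and its saddle point has a single imaginary frequency of 333i cm-1.

Next, the two new contacts. The optimised saddle point has C7-C9 at 2.30 Å at the transition state. The forecast of 2.25 Å for C7-C9 is 0.05 Å shorter than the calculated value and counts as a hit. The second contact stands at a distance given by N4-C6 at 2.50 Å. The forecast of 2.45 Å for N4-C6 is 0.05 Å shorter than the calculated value and counts as a hit. At the other end of the path, the finished ring has C7-C9 at 1.42 Å at the product end of the path and N4-C6 at 1.37 Å. What does the motion across the saddle point look like? C7-C9 makes up 63% of the stretching of the two forming bonds in the imaginary mode, and N4-C6 makes up 37% of the stretching of the two forming bonds in the imaginary mode.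

Now we come to the energies, and a word on what they mean is needed. Here, unless something else is named, an energy here is an electronic energy at PBE0-D3(BJ)/def2-TZVP on geometries from B3LYP-D3(BJ)/def2-SVP in the gas phase, and a barrier is counted from the separated molecules. The whole step comes with a -119.3 kcal/mol reaction energy in electronic energy between the separate, relaxed molecules of the two sides at PBE0-D3(BJ)/def2-TZVP//B3LYP-D3(BJ)/def2-SVP in the gas phase.

And the climb to the saddle point? With the saddle point and the minima on both sides kept as optimised at B3LYP-D3(BJ)/def2-SVP, the barrier in electronic energy above the separated molecules in the gas phase comes to 2.0 kcal/mol at B3LYP-D3(BJ)/def2-SVP, 7.7 kcal/mol at M06-2X/6-311+G(d,p), 5.2 kcal/mol at M06-2X/6-31G(d), 5.5 kcal/mol at ωB97X-D/def2-SVP and 6.8 kcal/mol at PBE0-D3(BJ)/def2-TZVP. The blind forecast of 14.0 kcal/mol for the barrier in electronic energy above the separated molecules at PBE0-D3(BJ)/def2-TZVP//B3LYP-D3(BJ)/def2-SVP in the gas phase lies 7.2 kcal/mol over the calculated value.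

Let us take that climb apart, molecule by molecule. Split into its parts, the 10.5 kcal/mol of electronic energy to distort partner A, the 8.5 kcal/mol of electronic energy to distort partner B and the electronic interaction energy of -17.0 kcal/mol between them add up to the barrier of 2.0 kcal/mol in electronic energy above the separated molecules at B3LYP-D3(BJ)/def2-SVP in the gas phase. Among the frontier orbitals, the gap from the HOMO of partner B to the LUMO of partner A at B3LYP-D3(BJ)/def2-SVP, 5.7 eV, is smaller than the gap from the HOMO of partner A to the LUMO of partner B at B3LYP-D3(BJ)/def2-SVP, 7.2 eV.

You may also ask what a surrounding medium does to the climb. Going from the gas phase to the SMD (solvation model based on density) continuum model of toluene at B3LYP-D3(BJ)/def2-SVP, in electronic energy, raises the barrier, counted from the separated molecules, by 2.6 kcal/mol. For the second medium, going from the gas phase to the SMD (solvation model based on density) continuum model of acetonitrile at B3LYP-D3(BJ)/def2-SVP, in electronic energy, raises the barrier, counted from the separated molecules, by 4.4 kcal/mol.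

That leaves the look of the transition state, which we read from the bonding itself. For this question, the bond orders are of Wiberg's kind, in the IAO basis and the charges are IAO charges, at B3LYP-D3(BJ)/def2-SVP. The two new bonds have a bond order of 0.23 for C7-C9 at the transition state and a bond order of 0.18 for N4-C6. The bonds already present in the partners show a bond order of 1.54 for N1-N4, a bond order of 2.01 for C7-N1 and a bond order of 2.55 for C9-C6.

How far along are the new bonds, then? C7-C9 stands at 17% of its change in bond order, and N4-C6 stands at 14% of its change in bond order. The two forming bonds have made 16% of their change in bond order on average. The blind forecast that the transition state would be early holds: this is an early transition state.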